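In `N[O:1][C:2](=O)[CH:8](N)[CH:6]=O>>N[CH:8]=[C:2]=O.N[O:1][CH:6]=O`, C6-O1 has to be made while C8-C6 and C2-O1 have to be broken: what sits at each of these atoms, and how large is the correction to the barrier of such a step?

A class here gathers steps in which the same bonds change; in this step a carbon-oxygen bond forms, a carbon-carbon bond breaks, a carbon-oxygen bond breaks and a carbon-carbon single bond becomes a double bond; its fellow members are steps that start from one molecule, from two public data sets, recomputed here. The sorting looks at the changing bonds and at which of them share an atom, at nothing beyond in the molecule; the members hold up to 10 non-hydrogen atoms.

Start with the reactant, `N[O:1][C:2](=O)[CH:8](N)[CH:6]=O`, a chain of three carbons with C8 in the middle. C2, at one end, is a carbonyl carbon, and besides its doubly bonded oxygen it carries O1. O1 in turn carries an amino group. C8 bears an amino group and a hydrogen, and it is bonded to both C2 and C6. C6, at the other end, is an aldehyde carbon with its own doubly bonded oxygen and a hydrogen. O1 and C6 are not bonded in the reactant, and the path between them runs through C2 and C8. At the saddle point the reacting atoms O1, C2, C8 and C6 form a ring of four atoms. The chain ends up as two molecules. One is `N[CH:8]=[C:2]=O`, a ketene, in which C8-C2 rises to a double bond and C8 bears the amino group. The other is `N[O:1][CH:6]=O`, in which C6 now bears O1 in place of C8.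

The two barriers are taken from the minimum at the reactant end of the path; one level serves throughout, B3LYP-D3(BJ)/def2-SVP in the gas phase, for geometries and harmonic frequencies too; in this class one molecule passes through the saddle point. Zero-point energy is what a molecule's vibrations keep at absolute zero; a barrier takes in its change from starting point to saddle point. -2.0 kcal/mol: that is the correction of this step, whose barrier is 59.4 kcal/mol in electronic energy and 57.4 kcal/mol with zero-point energy. Over 325 counted steps of the class: a median correction of -3.1 kcal/mol, -4.3 kcal/mol to -2.0 kcal/mol for four in five; this step's correction lies at the upper end of that range. For a further step of the class: its electronic barrier less 3.1 kcal/mol, margin 1.2 kcal/mol: enough in at least four of five counted steps. What the median correction gives here, 56.3 kcal/mol, misses the computed 57.4 kcal/mol by 1.1 kcal/mol: inside the margin.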